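The forecaster saw the structures, was told which bonds change, and saw no number of the calculation. The step as drawn is `C1[C@@H](c2ccccc2)[C@H](CO)C[N:9](C1)Cc1ccccc1.[CH3:1][Cl:3]>>OC[C@@H]1C[N@@+:9](Cc2ccccc2)([CH3:1])CC[C@H]1c1ccccc1.[Cl-:3]`. In kind, the step is a displacement of halide from an alkyl halide by a tertiary amine. The ring holding N9 has six members, and N9 also bears a benzyl group. C1 is the methyl carbon of the chloromethane, and Cl3 is its chlorine. The bond N9-C1 forms and the bond C1-Cl3 breaks. In the product N9 bears a formal positive charge and Cl3 is chloride.

The forecaster reasoned that this step turns two neutral molecules into an ion pair. It expected that separation of charge to cost energy, with nothing around the pair to stabilize it. The forecaster pictured a late transition state for that reason. The three alkyl-type substituents on N9 should make the nitrogen better able to bear positive charge. The benzyl group and the phenyl-bearing ring should add polarizability, and that polarizability should help the developing cation. Weak contacts of the chloride with nearby hydrogens should lower the barrier further, and the initial attraction of the two molecules should do the same. A late transition state should have C1-Cl3 strongly stretched. It should also have N9-C1 substantially formed but longer than in the product.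

A neural network potential named OrbMol v2 yielded both geometries and energies. The zero is the separated molecules, with gas-phase electronic energy, unless said otherwise. For the height of the saddle point, the calculation returns a 25.9 kcal/mol barrier. The blind guess of 19.0 kcal/mol for the barrier came out 6.9 kcal/mol too low. The path was followed from a single initial conformer.

The geometry comes next. Around C1 the computed structure has an angle N9-C1-Cl3 of 179° at the saddle. GFN2-xTB gave the Wiberg bond orders and the charges. For the two changing bonds, the calculation yields an N9-C1 bond order of 0.43 at the saddle beside a C1-Cl3 bond order of 0.49.

The lengths remain, taken one bond at a time. On the side of the chlorine, the computed geometries show C1-Cl3 measuring 1.79 Å at the reactant end and C1-Cl3 at 2.33 Å at the saddle. For this bond, the guess of 2.40 Å for C1-Cl3 came out 0.07 Å too long. The nitrogen side shows N9-C1 at 1.94 Å at the saddle point and N9-C1 at 1.50 Å at the path's product end. The blind guess of 2.00 Å for N9-C1 at the saddle point proved 0.06 Å too long. The potential was trained to match ωB97M-V with def2-TZVPD.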